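Notes to self, this one step. Reactant end of the path, nothing changed yet: two molecules with no bond between them, the diazo compound `CCC(C)=[N+]=[N-]` and the alkyne `C#CCC`. With labels, the whole step reads `CC[C:2](C)=[N+:9]=[N-:4].CC[C:3]#[CH:5]>>CC[C@@:2]1(C)[N:9]=[N:4][C:3](CC)=[CH:5]1`. As drawn, from left to right, this step is a 1,3-dipolar cycloaddition of a diazo compound to an alkyne.

Take the diazo compound atom by atom. C2 is the carbon of the diazo unit. It carries a methyl group and an ethyl group, has no hydrogen, and is doubly bonded to N9. N9 is the central nitrogen, with a formal plus charge, and it is doubly bonded in turn to the terminal nitrogen N4, which has a formal minus charge. So C2, N9 and N4 make a chain of three atoms, and the two ends of that chain are the atoms that take up new bonds.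

Now the alkyne, a terminal one. C5 is the end carbon and carries one hydrogen. C3 is the inner carbon and carries an ethyl group. C3 and C5 share a triple bond.

Which atom goes to which, as drawn: C2 pairs with C5, the hydrogen-bearing end of the alkyne, and N4 pairs with C3, the ethyl-bearing end. C2-C5 forms. N4-C3 forms. Those are the two new bonds, and no bond breaks outright as drawn. C2-N9 drops to a single bond. C5-C3 drops to a double bond. N9-N4 is drawn as a double bond in both the diazo compound and the product, so the drawings alone show no change there.

At the saddle point the reacting atoms form a ring of five atoms.

The product as drawn is a closed ring of five atoms, running C2, N9, N4, C3, C5 and back to C2. C2 now has four different partners: the methyl group, the ethyl group, N9 and C5. It is drawn as a stereocentre. C3 keeps its ethyl group, C5 keeps its hydrogen, and the formal charges on N9 and N4 are gone. Neighbours at the reacting atoms, to have them in one place: a methyl and an ethyl group on C2, a hydrogen on C5, an ethyl group on C3, and no substituent on N9 or N4.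

How far a bond has come means the share that it has made of its change in Wiberg bond order between the path's two ends; energies are electronic, at B3LYP-D3(BJ)/def2-SVP, in the gas phase, counted from the complex of the two partners. This step's barrier is 13.7 kcal/mol and its reaction energy -52.3 kcal/mol. At the saddle point C2-C5 measures 2.24 Å (bond order 0.28) and N4-C3 measures 2.38 Å (bond order 0.22). There the two forming bonds have come 24% of their way on the mean; in its class, 233 steps computed alike, the median is 27% and eight of ten lie between 23% and 30%: this step lies at the lower edge of that span, within a point of its end. Of these steps the half with a reaction energy of -44.0 kcal/mol or under has its saddle points at a median of 25%, the other half at 28%: in this class the bonds have come less far at the saddle points of the more downhill steps; this step is of the more downhill half. Over 87 classes computed alike the classes' saddle points lie at a median of 27% in the most downhill third of the classes, by their median reaction energies (-107.9 kcal/mol to -31.5 kcal/mol), of 39% in the middle third and of 51% in the third at the uphill end (-9.5 kcal/mol to +39.7 kcal/mol); this step's class, at -44.0 kcal/mol, stands in the first third; for related steps textbooks know this direction, the more downhill the earlier the saddle point, as the Hammond postulate. Eight of ten or more of the steps of this step's class keep within 4 points of its median; allow for as much on a next step of the class; less far the more downhill that next step is.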